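Let us take our time and put the step on the board: `C1C(C1)Cc1n2CCN([C@@H](C(=O)NC)c3ccccc3)[C@H](c2[c:6]([Cl:8])n1)CCc1ccc(C(F)(F)F)cc1.C[NH:7]C>>c12[c:6](nc(CC3CC3)n2CCN([C@@H](C(NC)=O)c2ccccc2)[C@H]1CCc1ccc(cc1)C(F)(F)F)[NH+:7](C)C.[Cl-:8]`. The change drawn is an attack of a neutral amine at a chlorine-bearing heteroaryl carbon.

The forecaster reasoned at the first look that no base was present to remove the proton on nitrogen, so it expected an ammonium cation paired with chloride. In the gas phase only the attraction between the two ions should stabilise that charge separation. The forecaster thought the ring a poor electrophile. The ring nitrogen bearing the alkyl chain was expected to donate its lone pair into the pi system, and the adjacent ring nitrogen should give the only real activation. The forecaster reasoned that an addition intermediate would be too high in energy to be stable, and it expected addition and chloride loss to be coupled. Disruption of the ring's pi system during charge separation in the gas phase should weigh on the barrier. The forecaster thought a nitrogen-hydrogen bond leaning toward the leaving chloride would give some relief, and it thought the large polarisable substrate would give some too.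

For the transition state, the forecaster reasoned that the poor electrophile and the need to expel chloride would call for a well-bonded nitrogen. The forecaster expected C6-N7 to be clearly longer than in the product. The forecaster expected C6-Cl8 to be stretched substantially, and it expected chloride to carry much of the developing negative charge.

Now we leave the forecast and turn to the calculation. Energies and geometries were taken from OrbMol v2, a neural network potential. Throughout, barriers count from the complex of the two partners, as gas-phase electronic energy.

For the climb of this step we write a barrier that comes to 39.6 kcal/mol. The blind guess of 47.0 kcal/mol for the barrier proved 7.4 kcal/mol too high. Beside it goes a reaction energy of -25.0 kcal/mol from the first minimum to the last, with the products together as an ion pair. A single arrangement and conformer of the partners was followed, and a lower one is not ruled out.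

Next we look at the saddle point itself. For what comes now, GFN2-xTB provided the Wiberg bond orders and the charges. The dimethylamine has given up electron density at the transition state, and the substrate has taken up electron density at the saddle point. On the board we write a bond order of 0.45 for C6-N7 in the transition structure, beside a bond order of 0.66 for C6-Cl8.

We return to the drawing for the two lengths. C6-N7 forms and C6-Cl8 breaks, and N7 keeps its hydrogen and carries a positive charge in the product. We take the new bond now. In the product we see C6-N7 measuring 1.44 Å at the path's end, and at the transition state C6-N7 measuring 1.85 Å at the transition state. The guess of 1.72 Å for C6-N7 was 0.13 Å too short.

That leaves the bond to chlorine. In the reactant we see C6-Cl8 measuring 1.72 Å at the reactant end, and at the transition state C6-Cl8 measuring 2.01 Å at the saddle. The guess of 2.30 Å for C6-Cl8 was 0.29 Å too long. The potential approximates ωB97M-V with def2-TZVPD. A fit to DFT on related steps lowered the energy of the saddle point by three tenths of a kcal/mol.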